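On seeing `C1CC1/[CH:7]=[CH:1]/[CH2:6][S:3][C:8]#[N:5]>>C1CC1[C@@H:7]([N:5]=[C:8]=[S:3])[CH:1]=[CH2:6]`, the forecaster reasoned that the cyclopropyl ring on C7 would be a good donor toward partial positive charge.

As drawn, C7 carries that ring and is doubly bonded to C1. C6 is the methylene end of the chain and is joined to S3, and S3 is bonded to C8, the carbon of the cyano group. On the product side, N5 is bonded to C7, C8 stands between N5 and S3, and the double bond of the chain lies between C1 and C6. The cyclopropyl ring stays on C7 on both sides of the arrow, and C8 keeps both of its neighbours, S3 and N5. The step drawn here, read from left to right, is a [3,3]-sigmatropic rearrangement of an allylic cyanate or thiocyanate to an isocyanate or isothiocyanate. Two drawn bonds carry the step: N5-C7 forms and S3-C6 breaks. In the same step C1-C7 drops to a single bond, N5-C8 drops to a double bond, C6-C1 rises to a double bond and C8-S3 rises to a double bond. The atoms C6, S3, C8, N5, C7 and C1 make up the ring of six reacting atoms at the transition state.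

The forecaster pictured the allyl fragment taking on some cationic character and the thiocyanate fragment some anionic character. That polarization should be tolerated well with the cyclopropyl ring in place. The forecaster expected a charge-separated transition state. The breaking S3-C6 bond would already be stretched, and the forming N5-C7 contact would still be a good way from its final length. The forecaster argued that nitrogen would act as the nucleophilic partner. It reasoned that the soft sulfur-carbon bond would be easy to stretch. The barrier should therefore lie beneath what a purely hydrocarbon shift would need. The forecaster assumed that the isothiocyanate would be the more stable isomer, so the step should release energy. It concluded that the transition state would lie toward the reactant side and be early.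

The calculation can now speak to these points, and the height of the step is the natural place to start. The energy scale needs fixing at the outset: what follows is enthalpy at ωB97M-V/def2-TZVP on geometries from B3LYP-D3(BJ)/def2-SVP in the gas phase, with each barrier counted from the minimum at the reactant end of the path, wherever nothing else is named. Level after level on the same structures (the saddle point and the minima on both sides, from B3LYP-D3(BJ)/def2-SVP), the barrier in enthalpy above the minimum at the reactant end of the path in the gas phase reads 15.7 kcal/mol at B3LYP-D3(BJ)/def2-SVP, 16.7 kcal/mol at B3LYP/6-31G(d), 15.0 kcal/mol at B3LYP-D3(BJ)/6-31G(d), 23.4 kcal/mol at M06-2X/def2-TZVP and 23.9 kcal/mol at ωB97M-V/def2-TZVP. The blind forecast of 26.0 kcal/mol for the barrier in enthalpy above the minimum at the reactant end of the path at ωB97M-V/def2-TZVP//B3LYP-D3(BJ)/def2-SVP in the gas phase came out 2.1 kcal/mol too high. For the step as a whole, the calculation gives a -1.1 kcal/mol reaction energy in enthalpy between the minima at the two ends of the path at ωB97M-V/def2-TZVP//B3LYP-D3(BJ)/def2-SVP in the gas phase.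

What, then, does the saddle point itself look like? It carries a single imaginary frequency of 231i cm-1. Of the stretching of the two forming and breaking bonds in the imaginary mode, N5-C7 makes up 71%.

The breaking bond is the next matter, and the optimised structures have S3-C6 at 1.89 Å at the reactant end of the path and S3-C6 at 2.75 Å at the transition state. The forecast of 2.35 Å for S3-C6 came out 0.40 Å too short. The forming bond shows N5-C7 at 1.44 Å at the product end of the path and N5-C7 at 2.15 Å at the transition state. The forecast of 2.25 Å for N5-C7 came out 0.10 Å too long, which counts as a hit.

Lengths alone leave open how far each bond has travelled, and bond orders address that question. Charges are IAO charges and bond orders are Wiberg bond orders in the IAO basis, at B3LYP-D3(BJ)/def2-SVP. The two drawn bonds carry a bond order of 0.29 for N5-C7 at the transition state and a bond order of 0.24 for S3-C6. At C8, the computed structure has a bond order of 1.54 for C8-S3 and a bond order of 2.39 for N5-C8. Along the allyl carbons it has a bond order of 1.63 for C6-C1 and a bond order of 1.32 for C1-C7. Set against the two ends of the path, N5-C7 has made 30% of its change in bond order, while S3-C6 has made 74% of its change in bond order. On average the two forming and breaking bonds stand at 52% of their change in bond order. The blind forecast that the transition state would be early does not hold: the saddle point is central.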